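The groups on and next to the reacting atoms can be read off the drawn step, `CCN1CCN(C(=O)c2coc(/C=C(\C)CC/C=C(/C)[CH:7]=[CH2:3])c2)CC1.Fc1ccc([C:5]#[N+:9][O-:6])cc1>>CCN1CCN(C(=O)c2coc(/C=C(\C)CC/C=C(/C)[C@@H:7]3[CH2:3][C:5](c4ccc(F)cc4)=[N:9][O:6]3)c2)CC1`. In the substrate, C3 is an unsubstituted methylene carbon, double-bonded to C7. C7 carries one hydrogen and is joined to an alkene carbon that bears a methyl group. The furan ring and its ethylpiperazine amide stand at the opposite terminus of the chain. In the fluorophenyl nitrile oxide, C5 bears the para-fluorophenyl ring, and N9 lies between C5 and O6, with a formal positive charge on N9 and a formal negative charge on O6.

As drawn, the step is a cycloaddition of a nitrile oxide to a terminal alkene.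

C3-C5 and C7-O6 form. C3-C7 becomes a single bond, and C5-N9 is drawn as a triple bond in the reactant and as a double bond in the product. The product carries a new five-membered ring with an oxygen and a nitrogen side by side. In that ring, O6 is bonded to C7, and the methylene C3 lies between C7 and C5.

How long are the forming bonds at the transition state? The computed structure shows a C3-C5 length of 2.17 Å and C7-O6 at 2.36 Å in the transition structure. For comparison, the new bonds appear with C3-C5 at 1.50 Å at the end of the path and C7-O6 at 1.46 Å at the end of the path.

What do the lengths conceal about the bonding itself? Here, charges and Wiberg bond orders were computed with GFN2-xTB. The new bonds carry a bond order of 0.27 for C3-C5 at the saddle point and a bond order of 0.15 for C7-O6. Within the alkene and nitrile oxide units, the calculation gives a bond order of 1.64 for C3-C7, a bond order of 2.05 for C5-N9 and a bond order of 1.38 for N9-O6.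

Which partner gives up charge to the other? The substrate has given up electron density at the transition state, and the fluorophenyl nitrile oxide has taken up electron density at the saddle point.

How high is the step, and where does it finish?

Behind both geometries and energies stands a neural network potential, OrbMol v2. The potential imitates ωB97M-V with def2-TZVPD. A small network taught on like steps at the potential's target DFT level corrected geometries and energies alike. Counting starts at the complex of both partners, with gas-phase electronic energy. The step has a barrier that comes to 15.9 kcal/mol. It closes with a reaction energy of -44.5 kcal/mol from the first minimum to the last. A single conformer and arrangement of the partners was followed, and a lower one is not ruled out.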